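`C[Si](C)(C)[N:6]=[N+:5]=[N-:4].c1cc(C[C:3]#[CH:9])co1`

Let us draw the ring of five atoms on the board: N6, N5 and N4 from the azide, C9 and C3 from the alkyne. The azide is `C[Si](C)(C)[N:6]=[N+:5]=[N-:4]`, with its trimethylsilyl group on N6. One alkyne is `c1cc(C[C:3]#[CH:9])co1`, and the reaction of the 3-furyl member is `C[Si](C)(C)[N:6]=[N+:5]=[N-:4].c1cc(C[C:3]#[CH:9])co1>>C[Si](C)(C)[n:6]1[n:5][n:4][cH:9][c:3]1Cc1ccoc1`. Two bonds form in this step, N6-C3 and N4-C9, and the ring closes. C9 keeps its hydrogen, and C3 carries the side chain.

Now the second member. Its alkyne is `COCC[C:3]#[CH:9]`, and the azide stays as it was. Both alkynes have a methylene on C3. The one change stands on that methylene: a 3-furyl ring in one member, a methoxymethyl group in the other. The methylene stands next to a reacting atom, and the varied group lies beyond it, outside the ring of reacting atoms.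

So we have four questions on the board. How high is the barrier in each member? What happens to N6-C3, the new bond at the carbon with the side chain? What happens to N4-C9, at the other end of the alkyne? Where does each reaction end?

We begin with the convention for our energies: here the level is ωB97M-V/def2-TZVP//B3LYP-D3(BJ)/def2-SVP in the gas phase, energies are told in electronic energy and a barrier is measured from the separated molecules, save where something else is named. Across the pair, from the methoxymethyl member to the 3-furyl member the barrier in electronic energy above the separated molecules at ωB97M-V/def2-TZVP//B3LYP-D3(BJ)/def2-SVP in the gas phase goes down by 3.4 kcal/mol, from 23.2 kcal/mol to 19.8 kcal/mol.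

Let us now put the two transition states side by side, each with its five reacting atoms in place. The side chain hangs from C3, and the bond to look at next is N6-C3, with N4-C9 beside it. Starting with the distances, N6-C3 at the transition state of the methoxymethyl member, 2.20 Å, is longer than N4-C9, 2.08 Å. Beside it on the board, N6-C3 at the transition state of the 3-furyl member, 2.21 Å, is longer than N4-C9, 2.08 Å.

How far has each bond come? We follow this through bond orders, and the bond orders are of Wiberg's kind, in the IAO basis, at B3LYP-D3(BJ)/def2-SVP. N4-C9 and N6-C3 are about equally far along at the transition state of the methoxymethyl member, and N4-C9 and N6-C3 are about equally far along at the transition state of the 3-furyl member. As for the place on the path, the transition state is early in both members. Setting the two structures next to each other, the two members are about the same in the N6-C3 distance, the N4-C9 distance, the mean share of their change in bond order that the two forming bonds have made and the synchronicity, all at the transition state.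

We move to the end of the step, with the product ring closed, and there the reaction energy in electronic energy between the separate, relaxed molecules of the two sides at ωB97M-V/def2-TZVP//B3LYP-D3(BJ)/def2-SVP in the gas phase for the methoxymethyl member, -67.9 kcal/mol, and that for the 3-furyl member, -68.5 kcal/mol, are about the same.

Let us bring the barrier back for one final line on the board: the barrier in electronic energy above the separated molecules at B3LYP-D3(BJ)/def2-SVP in the gas phase for the methoxymethyl member, 16.4 kcal/mol, is higher than that for the 3-furyl member, 13.3 kcal/mol.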